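Let us start with what is drawn on the board. The five-membered ring `CO[c:5]1[cH:9][cH:8]o[cH:2]1` carries a methoxy group on C5, next to the ring carbon C2, and the ring oxygen joins C2 and C8. The partner `C[CH:1]=[O:6]` has a methyl group on C1, which is doubly bonded to O6. In the product `CO[C:5]1=[CH:9][C@H:8]2O[C@@H:2]1[O:6][C@@H:1]2C` two new bonds appear: C8-C1 forms and C2-O6 forms. C9-C5 rises to a double bond, and C1-O6 drops to a single bond. At the transition state the reacting atoms form a ring of six atoms, and the arrangement is exo.

How high is the climb likely to be? The forecaster reasoned that the ring must give up its cyclic stabilisation, and it reasoned that the new sigma bonds would pay this back only in part. The forecaster thought the carbon-oxygen double bond a poor partner, strong in itself and weakly matched in its orbitals. The forecaster argued that the methoxy group should make C2 the nucleophilic end. Since C2 bonds to O6 here, the polarisation was expected to be the mismatched one. For the reaction energy the forecaster assumed that these losses and the cost of the cage would almost cancel the gain from the sigma bonds, so the adduct should lie slightly below the starting molecules.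

Now we need a convention: the level is ωB97M-V/def2-TZVP//B3LYP-D3(BJ)/def2-SVP in the gas phase and the energies are given in electronic energy, unless something else is named; a barrier is counted from the separated molecules. For this saddle point we write down a barrier in electronic energy above the separated molecules at ωB97M-V/def2-TZVP//B3LYP-D3(BJ)/def2-SVP in the gas phase that comes to 26.3 kcal/mol. On the height, the blind forecast of 27.0 kcal/mol for the barrier in electronic energy above the separated molecules at ωB97M-V/def2-TZVP//B3LYP-D3(BJ)/def2-SVP in the gas phase came out 0.7 kcal/mol too high, which counts as a hit. The blind forecast of -3.0 kcal/mol for the reaction energy in electronic energy between the separate, relaxed molecules of the two sides at ωB97M-V/def2-TZVP//B3LYP-D3(BJ)/def2-SVP in the gas phase came out 0.6 kcal/mol too high, which counts as a hit.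

We walk through the kinds of energy next. With the vibrations in their ground states, going from electronic energy to electronic energy with zero-point energy at B3LYP-D3(BJ)/def2-SVP in the gas phase raises the barrier, counted from the separated molecules, by 2.1 kcal/mol. The enthalpy of activation is the difference in enthalpy between the saddle point and the starting molecules, thermal terms included. For it, going from electronic energy to enthalpy at B3LYP-D3(BJ)/def2-SVP in the gas phase raises the barrier, counted from the separated molecules, by 1.1 kcal/mol. The free energy column then holds a barrier in free energy (harmonic, 1 atm) above the separated molecules at ωB97M-V/def2-TZVP//B3LYP-D3(BJ)/def2-SVP in the gas phase that comes to 41.2 kcal/mol. Treating the low modes differently, we get a barrier in free energy (low modes after Grimme, 1 atm) above the separated molecules at ωB97M-V/def2-TZVP//B3LYP-D3(BJ)/def2-SVP in the gas phase that comes to 41.5 kcal/mol. With the other standard state we have a barrier in free energy (harmonic, 1 M) above the separated molecules at ωB97M-V/def2-TZVP//B3LYP-D3(BJ)/def2-SVP in the gas phase that comes to 39.3 kcal/mol.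

The level of theory is the remaining axis: with the saddle point and the minima on both sides kept as optimised at B3LYP-D3(BJ)/def2-SVP, the barrier in electronic energy above the separated molecules in the gas phase comes to 24.2 kcal/mol at B3LYP-D3(BJ)/def2-SVP, 22.7 kcal/mol at B3LYP-D3(BJ)/6-31G(d), 27.4 kcal/mol at B3LYP-D3(BJ)/def2-TZVP, 26.0 kcal/mol at M06-2X/6-311+G(d,p) and 26.3 kcal/mol at ωB97M-V/def2-TZVP. Against the geometry's own level, in electronic energy in the gas phase, the change from B3LYP-D3(BJ)/def2-SVP to B3LYP-D3(BJ)/6-31G(d)//B3LYP-D3(BJ)/def2-SVP lowers the barrier, counted from the separated molecules, by 1.6 kcal/mol. Likewise, in electronic energy in the gas phase, the change from B3LYP-D3(BJ)/def2-SVP to B3LYP-D3(BJ)/def2-TZVP//B3LYP-D3(BJ)/def2-SVP raises the barrier, counted from the separated molecules, by 3.2 kcal/mol. And for the remaining functional, in electronic energy in the gas phase, the change from B3LYP-D3(BJ)/def2-SVP to M06-2X/6-311+G(d,p)//B3LYP-D3(BJ)/def2-SVP raises the barrier, counted from the separated molecules, by 1.7 kcal/mol.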